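Start with the bonds, read off the drawing: `C[N+:9](=[CH2:4])[C-:5](C#N)[C:8](C1CC1)=[O:3]>>C[N:9]1[CH2:4][O:3][C:8](C2CC2)=[C:5]1C#N`. C4-O3 forms. C5-C8 rises to a double bond, N9-C4 drops to a single bond and C8-O3 drops to a single bond. The drawing marks no bond that breaks outright.

As drawn, from left to right, this step is a ring closure of an acyl azomethine ylide to a 4-oxazoline.

Now the groups around those atoms. N9 carries the positive formal charge and a methyl group, and it is double-bonded to C4 and single-bonded to C5. C5 carries the negative formal charge and the cyano group. C8 is the carbonyl carbon, with O3 on it and the cyclopropyl group beside it. C4 is a plain methylene end, bonded only to N9 and two hydrogens. O3 has to reach C4 across the chain through C8, C5 and N9. The product holds a new ring of five atoms, with the nitrogen and the oxygen both in it.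

A chemist looking at this drawing has a few open questions. How close has the oxygen come to the methylene carbon at the top of the pass? How far has the new bond got by then, and where do the neighbouring bonds stand? What happens to the charge on the two ends of the new bond? And what does the closure cost?

The charges are IAO charges and the bond orders are of Wiberg's kind, in the IAO basis, at B3LYP-D3(BJ)/def2-SVP.

The optimised saddle point has C4-O3 at 2.02 Å at the transition state. The finished ring has C4-O3 at 1.46 Å at the product end of the path. For the new bond, the calculation shows a bond order of 0.38 for C4-O3 at the transition state, and C4-O3 has made 35% of its change in bond order. Around the ring, the same structure has a bond order of 1.33 for C5-C8, a bond order of 1.44 for N9-C4 and a bond order of 1.42 for C8-O3. This is an early transition state, and the path has a single stage.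

Next, the charges at the two ends of the new bond. The methylene carbon starts with a charge of -0.19 e on C4 at the reactant end of the path and arrives at a charge of -0.02 e on C4 at the transition state. The oxygen starts with a charge of -0.50 e on O3 at the reactant end of the path and arrives at a charge of -0.46 e on O3 at the transition state.

That leaves the cost of the closure. Barriers are counted from the reactant at its lowest located minimum; unless something else is named they are given in electronic energy, in the gas phase, at ωB97M-V/def2-TZVP//B3LYP-D3(BJ)/def2-SVP. To reach the saddle point, the molecule has to cross a barrier in electronic energy above the reactant at its lowest located minimum at ωB97M-V/def2-TZVP//B3LYP-D3(BJ)/def2-SVP in the gas phase that comes to 7.9 kcal/mol. The step ends with a reaction energy of -7.9 kcal/mol in electronic energy between the separate, relaxed molecules of the two sides at ωB97M-V/def2-TZVP//B3LYP-D3(BJ)/def2-SVP in the gas phase.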